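Take this reaction, `O=[C:4]=[CH:6]Br.CN(C)c1ccc([CH:8]=[O:1])cc1>>CN(C)c1ccc([C@@H:8]2[C@H:6](Br)[C:4](=O)[O:1]2)cc1`, and start with the bonds. Two have to be made: C6-C8 forms, joining the bromine-bearing carbon of the ketene to the aldehyde carbon, and C4-O1 forms, joining the central ketene carbon to the aldehyde oxygen. Does anything have to break outright? Nothing does. C6-C4 drops to a single bond, and C8-O1 drops to a single bond, so every atom stays attached to the neighbours it came with.

Now walk round the atoms, as you can do from the drawing alone. What does C4 start with? It has two double bonds, one to C6 and one to the ketene oxygen, which carries no label. That oxygen stays on C4 as the carbonyl oxygen of the product. C6 carries a hydrogen and a bromine, and it keeps both. C8 carries a hydrogen and the benzene ring, and it keeps both as well. The dimethylamino group stands para to C8 on that ring, and none of its bonds changes. O1 starts with one neighbour, C8, and ends with two, C8 and C4.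

What do you get when you close the loop? Follow the atoms: O1 to C4, C4 to C6, C6 to C8, C8 back to O1. That is a ring of four atoms, a lactone, with the carbonyl at C4 and the bromine on the carbon next to it. C6 and C8 each end up with four different groups, so the product has two stereocentres, and the drawing fixes both. Every drawn species is neutral, with no formal charge on any atom. So two molecules give one.

How high is the barrier to all this? Energies are electronic, at B3LYP-D3(BJ)/def2-SVP; the barrier is counted from the complex of the two partners; each number in a solvent rests on single points at the gas-phase geometries and is set against the gas phase; 0.5 kcal/mol or less counts as about the same. For this step the calculation gives a barrier of 19.1 kcal/mol in the gas phase. Acetonitrile lowers the barrier by 5.5 kcal/mol in the conductor-like model and lowers it by 6.1 kcal/mol in SMD. Toluene lowers the barrier by 2.7 kcal/mol in the conductor-like model and lowers it by 2.9 kcal/mol in SMD. Acetonitrile leaves the barrier 2.8 kcal/mol below where toluene leaves it, both in the conductor-like model. The charges are IAO charges. The labelled atoms are C4 and C6 of the ketene and C8 and O1 of the aldehyde group; at them C6-C8 forms, C4-O1 forms, C6-C4 drops to a single bond and C8-O1 drops to a single bond. Signs aside, the labelled atoms bear 0.17 e less charge at the transition state than at the reactant end of the path. In every 100 steps computed alike whose labelled atoms bear over 0.10 e less charge, signs aside, at the transition state, acetonitrile in the conductor-like model lowers the barrier in 30, raises it in 35 and leaves it about the same in 35: this step belongs to the 30 with the lower barrier; in SMD acetonitrile lowers this step's barrier.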